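Student: How high is the barrier for moving the methyl group in `C=N/C(O)=C\C` from carbon to nitrogen, and how well can one foresee it from the drawing alone?

A forecaster was given the two structures, the list of bonds that change, the level and the medium. It was given no energy, no distance and no bond order from the calculation. Written with labels, the step is `C=[N:5]/C(O)=[CH:6]\[CH3:1]>>[H]/[C-:6]=C(\O)[N+:5](=C)[CH3:1]`. The methyl carbon is C1. In the reactant it hangs on the alkene carbon C6, which is bonded to the carbon that bears the hydroxyl group, and that carbon is bonded to the nitrogen N5. Between reactant and product C1-C6 breaks and C1-N5 forms. C1, C6, the hydroxyl-bearing carbon and N5 make up a ring of four atoms at the saddle point. The product `[H]/[C-:6]=C(\O)[N+:5](=C)[CH3:1]` is drawn with a formal positive charge on N5 and a formal negative charge on C6.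

The forecaster reasoned that a saturated carbon shifting between the two ends of a three-atom frame could not stay well bonded to both ends at once. It expected the methyl carbon to stand at a long distance from each partner at the transition state. The forecaster judged such alkyl shifts to be intrinsically costly in the gas phase. The forecaster thought that the product would make matters worse. In the forecaster's view the negative charge on the vinyl carbon could not be spread into the neighbouring double bond or toward the cationic nitrogen, and the hydroxyl group should offer no compensation. The forecaster concluded that the product would lie high above the neutral reactant. From this it expected a late transition state, with the breaking bond stretched past bonding distance and the forming bond close to its final length.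

Now the calculation, geometry before energy. The saddle point has C1-N5 at 2.03 Å and C1-C6 at 2.37 Å at the transition state. For what comes next, by bond order is meant the Wiberg bond order in the IAO basis, by charge the IAO charge, at B3LYP-D3(BJ)/def2-SVP on the data set's geometries. The calculation gives a C1-N5 bond order of 0.43 at the transition state and a C1-C6 bond order of 0.46. On how far each bond has changed: C1-N5 has made 44% of its change in bond order, and C1-C6 has made 58% of its change in bond order. For the pair, the two forming and breaking bonds have made 51% of their change in bond order on average. The charges there come out as -0.39 e on C6, -0.26 e on C1 and -0.11 e on N5.

For the energies, the level is B3LYP-D3/TZVP in the gas phase and the energies are given in electronic energy, unless something else is named; a barrier is counted from the reactant as the data set optimised it on its own. Bond orders and charges are ours, at B3LYP-D3(BJ)/def2-SVP on the geometries of the RGD1 data set; the energies are that set's own, at B3LYP-D3/TZVP; the set assigned the saddle point to this reaction with a trained classifier, and it reports no path followed from it at a DFT level. The calculation gives a barrier of 109.9 kcal/mol in electronic energy at B3LYP-D3/TZVP in the gas phase (above the reactant as the data set optimised it on its own). Between the two sides it gives a 65.4 kcal/mol reaction energy in electronic energy at B3LYP-D3/TZVP in the gas phase (between the molecules of the two sides, each as the data set optimised it on its own). For the way back it gives a 44.6 kcal/mol reverse barrier in electronic energy at B3LYP-D3/TZVP in the gas phase (above the product as the data set optimised it on its own).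

That leaves the verdicts, item by item. On the forming bond: the blind forecast of 2.05 Å for C1-N5 at the transition state came out 0.02 Å too long, which counts as a hit. On the breaking bond: the forecast of 2.25 Å for C1-C6 came out 0.12 Å too short, which counts as a hit. On the position of the saddle point: the blind forecast that the transition state would be late does not hold: this is a central transition state. On the barrier: the blind forecast of 68.0 kcal/mol for the barrier in electronic energy at B3LYP-D3/TZVP in the gas phase (above the reactant as the data set optimised it on its own) came out 41.9 kcal/mol too low.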